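`C[C:6]1=[C:5](C(F)(F)F)[CH2:8][C:3](=[O:9])[CH2:1]1>>C[C:6]([C:5](C(F)(F)F)=[CH2:8])=[CH2:1].[C-:3]#[O+:9]`

`C[C:6]1=[C:5](c2ncco2)[CH2:8][C:3](=[O:9])[CH2:1]1>>C[C:6]([C:5](c1ncco1)=[CH2:8])=[CH2:1].[C-:3]#[O+:9]`

Taken from left to right as drawn, the one reaction is a cheletropic loss of carbon monoxide from a cyclic ketone to a diene and so is the other.

The single change between the two structures is the group on C5: the trifluoromethyl member carries a trifluoromethyl group there, the oxazol-2-yl member an oxazol-2-yl group, bonded to C5 through the ring carbon that stands between the ring nitrogen and the ring oxygen. The left-hand side of each reaction is one molecule, a ketone with a five-membered ring. In it, O9 is the ketone oxygen on C3, and C5 and C6 share a double bond. The right-hand side is two molecules: an open-chain diene and carbon monoxide. The same changes separate the two sides in both members. C8-C3 and C1-C3 break, and C3 and O9 are the carbon monoxide of the right-hand side. C3-O9 rises to a triple bond. C8-C5 rises to a double bond, and so does C6-C1. C5-C6 drops to a single bond. The changed group stands on C5 on both sides: on an atom whose bonds change, and next to C8, which loses its bond to C3. On the right-hand side, C5 is an inner carbon of the diene, with C8 as its methylene end.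

Either member's reaction energy is a difference between the separate, relaxed molecules of the two sides: right-hand side less left-hand side; lower means further towards the negative; at 1.0 kcal/mol or less apart, two reaction energies are too close to call; neither the level nor the medium changes: each number is a reaction energy at B3LYP-D3(BJ)/def2-SVP in the gas phase; the four numbers rest on the structures optimised at B3LYP-D3(BJ)/def2-SVP, on which the harmonic frequencies are computed at the same level; free energy is meant at 298.15 K, with each molecule as an ideal gas at 1 atm; both reactions split one molecule into two; the entropy gained with the new free motion enters only the free energy, with a minus sign.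

In electronic energy, 32.1 kcal/mol is computed as the reaction energy of the trifluoromethyl member, 35.8 kcal/mol as that of the oxazol-2-yl member, so that the trifluoromethyl member lies 3.7 kcal/mol lower.

Taken in free energy, the reaction energy is 18.9 kcal/mol in the trifluoromethyl member's case and 21.3 kcal/mol in the oxazol-2-yl member's: a difference of 2.4 kcal/mol, and the trifluoromethyl member lies lower.

Subtracting the trifluoromethyl member's reaction energy from the oxazol-2-yl member's gives the energy of a formal exchange: the oxazol-2-yl member's reaction forwards, the trifluoromethyl member's backwards.

As the kind of energy changes, the trifluoromethyl member's reaction energy shifts by -13.2 kcal/mol, the oxazol-2-yl member's by -14.5 kcal/mol; that takes the difference from +3.7 kcal/mol to +2.4 kcal/mol: a change of 1.3 kcal/mol.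

Within the class (320 counted pairs from 264 reactions), one reaction energy shifts by 14.8 kcal/mol and a pair's difference by 0.3 kcal/mol (median sizes); in eight pairs out of ten the difference changes by 0.7 kcal/mol at most; of 192 pairs with a lower member in electronic energy, that member is still the lower in free energy in 163, the other one in none, and the call is too close in 29; that count includes this pair.

If the pair is a new one of this class, the difference in free energy can be put equal to the one in electronic energy, a rule that is off by 0.7 kcal/mol or less eight times out of ten; the lower member stays the lower in 163 of 192 pairs that can be ranked; single reaction energies are shifted at least twice as much, 14.8 kcal/mol against 0.3 kcal/mol in the median; the accuracy of the harmonic treatment is not what these counts test.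

Carried over unchanged, this pair's difference would be off by 1.3 kcal/mol, outside the 0.7 kcal/mol allowed; the trifluoromethyl member stays the lower member, in electronic energy and in free energy.

How often such an estimate holds was counted on some computed cases of the class; for further cases it may hold less often.

With the geometries unchanged, a better level, ωB97M-V/def2-TZVP, gives electronic reaction energies of +26.4 kcal/mol for the trifluoromethyl member and +29.1 kcal/mol for the oxazol-2-yl member.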